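Start with the two ketones as drawn. `COc1cccc([C:7](=[O:6])C(F)F)c1` and `N#Cc1ccc([C:7](=[O:6])C(F)F)cc1` both have a difluoromethyl group and an aryl ring on the carbonyl carbon C7, with O6 as the carbonyl oxygen. The aryl ring is where they part: a 3-methoxyphenyl group in one, a 4-cyanophenyl group in the other. The varied group sits on C7, an atom that gains a bond. The methoxy and cyano groups stand out on that ring, at the meta and para positions. The partner in both cases is `[BH3-][NH3+]`. The whole change, drawn for the first member, is `[BH3-:9][NH3+:3].COc1cccc([C:7](C(F)F)=[O:6])c1>>[BH2:9][NH2:3].COc1cccc([C@H:7](C(F)F)[OH:6])c1`. H9 leaves B9 for C7, H3 leaves N3 for O6, and the boron-nitrogen pair comes away as `BN`.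

The forecaster reasoned that anything making the carbonyl carbon more electron-poor would lower the barrier. The forecaster argued that a para cyano group would draw density from the ring, and that the ring would act as a sink for the gathering charge. A meta methoxy group should give the forming alkoxide little help, and it should leave the ketone close to the parent phenyl ketone. The forecaster judged that the difluoromethyl group would damp the aryl effect in both ketones. The forecaster concluded that the 4-cyanophenyl ketone would have the lower barrier, and that the gap would still be clearly resolvable.

Unless something else is named, an energy here is an electronic energy at ωB97M-V/def2-TZVP on geometries from B3LYP-D3(BJ)/def2-SVP in the gas phase, and a barrier is counted from the separated molecules. The blind forecast that the 4-cyanophenyl member would have the lower barrier holds: the barrier in electronic energy above the separated molecules at ωB97M-V/def2-TZVP//B3LYP-D3(BJ)/def2-SVP in the gas phase for the 4-cyanophenyl member, 2.0 kcal/mol, is lower than that for the 3-methoxyphenyl member, 3.8 kcal/mol. For this pair the calculation finds that the barrier in electronic energy above the separated molecules at ωB97M-V/def2-TZVP//B3LYP-D3(BJ)/def2-SVP in the gas phase of the 4-cyanophenyl member lies 1.8 kcal/mol below that of the 3-methoxyphenyl member. As for the size of the gap, the blind forecast of 2.0 kcal/mol for the gap by which the 4-cyanophenyl member would lie below the other, both barriers taken in electronic energy above the separated molecules at ωB97M-V/def2-TZVP//B3LYP-D3(BJ)/def2-SVP in the gas phase, came out 0.2 kcal/mol too large, which counts as a hit.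

Now the transition states. Bond orders are Wiberg bond orders in the IAO basis and charges are IAO charges, at B3LYP-D3(BJ)/def2-SVP. The transition state is early in both members.

The aryl ring hangs on C7. The bond to ask about next is the new bond H9-C7. At the transition state of the 3-methoxyphenyl member, H3-N3 is less advanced than H9-C7. H9-C7 is further along than H3-N3 at the transition state of the 4-cyanophenyl member, and at the transition state of the 4-cyanophenyl member, H3-O6 is less advanced than H9-C7.

Then comes the other end of the moving hydride, B9-H9, the bond that breaks. B9-H9 is further along than H3-N3 at the transition state of the 3-methoxyphenyl member, and B9-H9 is further along than H3-O6 at the transition state of the 3-methoxyphenyl member. At the transition state of the 4-cyanophenyl member, B9-H9 is further along than H3-N3, and at the transition state of the 4-cyanophenyl member, H3-O6 is less advanced than B9-H9.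

That leaves the two bonds of the moving proton, H3-N3 and H3-O6. H3-O6 and H3-N3 are about equally far along at the transition state of the 3-methoxyphenyl member, and H3-O6 and H3-N3 are about equally far along at the transition state of the 4-cyanophenyl member.

Set side by side, the two members are about the same in the mean share of their change in bond order that the four forming and breaking bonds have made, the charge on H3, the charge on N3, the charge on B9, the charge on H9, the charge on C7, the charge on O6 and the synchronicity, all at the transition state.

The step ends at the alcohols `COc1cccc([C@@H](O)C(F)F)c1` and `N#Cc1ccc([C@H](O)C(F)F)cc1`. In the calculation, the reaction energy in electronic energy between the separate, relaxed molecules of the two sides at ωB97M-V/def2-TZVP//B3LYP-D3(BJ)/def2-SVP in the gas phase for the 3-methoxyphenyl member, -25.1 kcal/mol, is higher than that for the 4-cyanophenyl member, -26.8 kcal/mol.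

On the method used for the geometries alone, the barrier in electronic energy above the separated molecules at B3LYP-D3(BJ)/def2-SVP in the gas phase for the 3-methoxyphenyl member, -2.2 kcal/mol, is higher than that for the 4-cyanophenyl member, -4.2 kcal/mol.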